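Which bonds have to be made and which broken in `COC(=O)[C:8]1=[CH:4][C@H:2]2[C:10](=O)[O:5][C@@H:3]1[CH:7]=[C:1]2C(C)=O>>COC(=O)[c:8]1[cH:4][cH:2][c:1](C(C)=O)[cH:7][cH:3]1.O=[C:10]=[O:5]`? Two have to break, C2-C10 and C3-O5, and none is drawn as forming. What are you looking at on the left? That is `COC(=O)[C:8]1=[CH:4][C@H:2]2[C:10](=O)[O:5][C@@H:3]1[CH:7]=[C:1]2C(C)=O`, a bicyclic skeleton with two bridgeheads, C2 and C3, each carrying one hydrogen. Three bridges of two atoms each run between those bridgeheads. One bridge is C4-C8, drawn as a double bond. Another is C1-C7, also drawn double. The third is C10 and O5, a carbonyl carbon joined to a ring oxygen. And on the right? You find the benzene ring `COC(=O)c1ccc(C(C)=O)cc1` and carbon dioxide, `O=C=O`. As drawn, from left to right, this step is a retro-Diels-Alder loss of carbon dioxide from the bicyclic adduct of a 2-pyrone and an alkyne.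

Now walk round the six-membered carbon ring of the reactant, the ring made of C2, C4, C8, C3, C7 and C1. What does it bear at the reacting atoms and next to them? C8 carries the methyl ester group, and C8 is bonded to the bridgehead C3, the carbon that holds O5. C1 carries the acetyl group, and C1 is bonded to the bridgehead C2, the carbon that holds C10. So each bridgehead has a substituted alkene carbon as its neighbour. C4 and C7 carry one hydrogen each. Both groups stay where they are in the product, where C8 and C1 stand para to each other on the ring.

What becomes of the remaining bonds? Once C2-C10 and C3-O5 are gone, C10 and O5 depart as carbon dioxide, and O5-C10 rises to a double bond. C2 and C3 each keep their hydrogen. Around the carbon ring, C2-C4, C2-C1, C8-C3 and C3-C7 gain double-bond character. C4-C8 and C1-C7, drawn double on the left, are ring bonds of the benzene on the right. Every ring carbon keeps the two ring neighbours it started with.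

How far a bond has come means the share that it has made of its change in Wiberg bond order between the path's two ends; energies are electronic, at B3LYP-D3(BJ)/def2-SVP, in the gas phase, counted from the minimum at the reactant end of the path. The step has a barrier of 13.6 kcal/mol and a reaction energy of -54.0 kcal/mol. The saddle point has C2-C10 at 1.75 Å (bond order 0.64) and C3-O5 at 1.91 Å (bond order 0.46). At the saddle point the two breaking bonds have come 38% of their way on the mean; its class, 372 steps computed alike, has a median of 39%, with eight of ten from 36% to 41%: this step lies inside that span. Up to a reaction energy of -53.4 kcal/mol, their median, these steps make up the more downhill half, with saddle points at a median of 39%; the other half at 39%: within a point of each other: in this class the two halves do not part; this step is of the more downhill half. Three classes, computed alike and ordered by their median reaction energies, each with that median and, behind it, the median of how far the bonds have come at its saddle points: this step's own class, 372 steps: -53.4 kcal/mol, 39%; 227 steps of the kind a 1,3-dipolar cycloaddition of an azimine to an alkene: -29.2 kcal/mol, 38%; 92 steps of the kind an uncatalysed transfer of two hydrogens from an alcohol to an imine: +4.0 kcal/mol, 51%. In 0 of every 100 steps of this step's class the bond that stands in C2-C10's place is further along at the saddle point than the one in C3-O5's, in 83 the other way round; in 17 the two are level or no call can be made; in this step C3-O5 is the further along. In this step's class the bonds have come within 3 points of the class's median in eight of ten or more of the steps: so much to allow for on a next step of the class.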